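In the labelled reaction `OC/[CH:8]=[CH:9]/COC/[CH:4]=[CH:3]/[CH:5]=[CH2:1]>>OC[C@H:8]1[CH2:1][CH:5]=[CH:3][C@@H:4]2COC[C@@H:9]21`, a hydroxymethyl group sits on C8, and the two methylene groups of an ether link sit on C9 and C4; C1 is a terminal methylene carbon, and C5 and C3 each carry one hydrogen. The step drawn here, read from left to right, is an intramolecular Diels-Alder reaction. The reactant is an open-chain ether. On one side of its oxygen lies a conjugated diene, running from C4 through C3 and C5 to C1; on the other side lies the alkene of C8 and C9, which ends in the hydroxymethyl group. The double bonds between C3 and C4 and between C8 and C9 are both drawn trans. The product is a bicyclic ether. Two bonds form: C1-C8 joins the methylene end of the diene to the carbon bearing the hydroxymethyl group, and C4-C9 joins the two carbons that bear the ether link. C5-C3 rises to a double bond, while C1-C5, C3-C4 and C8-C9 each drop to a single bond. A six-membered carbocycle of C8, C1, C5, C3, C4 and C9 results, and it shares C4-C9 with a five-membered ring that holds the oxygen and the two methylene groups. C4, C8 and C9 each carry one hydrogen and are drawn as stereocentres. Electronic energies in the gas phase are used throughout; both levels are run on one set of geometries, from B3LYP-D3(BJ)/def2-SVP; reaction energies are differences between the reactant and the product, each at its lowest located minimum. From B3LYP/def2-SVP to B3LYP-D3(BJ)/def2-SVP this step's reaction energy goes from -29.3 kcal/mol to -35.0 kcal/mol: the reaction energy shifts by -5.7 kcal/mol. In this class, with 360 steps counted, the shift has a median of -5.7 kcal/mol, eight of ten from -7.7 kcal/mol to -2.5 kcal/mol; this step is among those counted and lies inside that span. On a further step of the class, its reaction energy at B3LYP/def2-SVP less 5.7 kcal/mol stands for the one at B3LYP-D3(BJ)/def2-SVP; the margin is 3.2 kcal/mol, that span's farthest reach from its median; such a margin covers the move from one level to the other and says nothing of the error left at the second. On this step -29.3 kcal/mol less 5.7 kcal/mol gives -35.0 kcal/mol, which is the value computed at B3LYP-D3(BJ)/def2-SVP to the tenth.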